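Exam question: follow the addition of the two reactants below along its path, name the bonds that change, and say where the transition state lies, how high it stands and how the two new bonds relate in time.

The reaction as drawn is `C[N-:7][N+:5]#[C:2]C(F)(F)F.CS(=O)(=O)[C:6](C)=[CH2:9]>>CS(=O)(=O)[C@@:6]1(C)[N:7](C)[N:5]=[C:2](C(F)(F)F)[CH2:9]1`. As drawn, from left to right, this step is a 1,3-dipolar cycloaddition of a nitrile imine to an alkene.

Start with the groups on the reacting atoms. In `C[N-:7][N+:5]#[C:2]C(F)(F)F`, N7 carries a methyl group and the formal negative charge. N5 stands between N7 and C2, carries the formal positive charge and is drawn with a triple bond to C2. C2 bears the trifluoromethyl group. So the two outer atoms of this three-atom unit are N7 and C2. In `CS(=O)(=O)[C:6](C)=[CH2:9]`, the double bond joins C6 and C9. C9 is a methylene end. C6 carries a methyl group and the methylsulfonyl group.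

The product `C[N:7]1[N:5]=[C:2](C(F)(F)F)[CH2:9][C@@:6]1(C)S(C)(=O)=O` holds a ring of five atoms. Going around it one meets N7, N5, C2, C9 and C6. Two bonds form: C2-C9 and N7-C6. C9-C6 drops to a single bond. C2-N5 is drawn triple in the reactant and double in the ring. In the drawing of the ring, C6 bears the methyl group, the sulfur of the sulfonyl group, N7 and C9. The trifluoromethyl group stays on C2, and the methyl group stays on N7.

With the drawing read, the path comes next. Unless something else is named, an energy here is an electronic energy at B3LYP-D3(BJ)/def2-SVP in the gas phase, and a barrier is counted from the complex of the two partners. Charges are IAO charges and bond orders are Wiberg bond orders in the IAO basis.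

Where does the transition state lie? The transition state comes at 26% of the stretch of the path in which the bonds change. Judged by how far the bond changes have come at the transition state, 20% on average (under 40% early, over 60% late), the transition state is early; the per cent of the stretch says where it lies on the way, which is another measure. The atoms to look at are C2, C9, N7 and C6. At 26% of the stretch of the path in which the bonds change the electronic energy at B3LYP-D3(BJ)/def2-SVP in the gas phase is 4.5 kcal/mol above the complex of the two partners, with C2-C9 at 2.24 Å (bond order 0.27), N7-C6 at 2.55 Å (0.16).

How high is the barrier? The calculation gives a 4.5 kcal/mol barrier in electronic energy above the complex of the two partners at B3LYP-D3(BJ)/def2-SVP in the gas phase. Beside it stands a 7.6 kcal/mol barrier in electronic energy above the complex of the two partners at ωB97M-V/def2-TZVP//B3LYP-D3(BJ)/def2-SVP in the gas phase.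

Do C2-C9 and N7-C6 change in one go or one after the other? Along the path N7-C6 lags behind C2-C9. In detail, C2-C9 reaches half of its change at 40% of the stretch of the path in which the bonds change, and N7-C6 reaches half of its change at 58% of that stretch. The path runs in one stage.

Now C2-C9 and N7-C6 once more, near the close of the stretch. At 99% of the stretch of the path in which the bonds change the electronic energy at B3LYP-D3(BJ)/def2-SVP in the gas phase is 43.9 kcal/mol below the complex of the two partners, with C2-C9 at 1.52 Å (bond order 0.98), N7-C6 at 1.59 Å (0.90). At 99% of that stretch the path is not yet at its end: the energy there lies 16.7 kcal/mol above the minimum at the product end of the path. The step as a whole has a -60.6 kcal/mol reaction energy in electronic energy between the minima at the two ends of the path at B3LYP-D3(BJ)/def2-SVP in the gas phase.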